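The forecaster could see the structures of the two molecules, the bonds that change, the level of theory and the medium, and it could see no number of the calculation, neither an energy nor a length. The reaction as drawn is `c1ccc([N+:2](=[CH2:8])[O-:6])cc1.CS[C:3]#[C:5]C>>CS[C:3]1=[C:5](C)[O:6][N:2](c2ccccc2)[CH2:8]1`. As drawn, from left to right, this step is a 1,3-dipolar cycloaddition of a nitrone to an alkyne. Partner A is `[CH2:8]=[N+:2]([O-:6])c1ccccc1`, which bears N2, O6 and C8, and partner B is `C[C:5]#[C:3]SC`, which bears C3 and C5.

The drawing alone tells a good deal. In partner A, N2 bears the phenyl ring and the formal positive charge, with a double bond to the methylene end C8 and a single bond to O6, which carries the formal negative charge. In partner B, C3 and C5 are joined by a triple bond; C3 bears the methylthio group and C5 the methyl group. Two bonds form, C8-C3 and O6-C5. The product is a five-membered ring of C3, C5, O6, N2 and C8, in which O6 is joined to N2 and C5, and C8 is joined to N2 and C3. In that ring C3-C5 is drawn as a double bond and C8-N2 as a single bond, while the phenyl, methylthio and methyl groups stay where they were.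

From these structures the forecaster began with the sulfur atom. The forecaster reasoned that sulfur on C3 would donate pi density into the triple bond and push it toward C5. The forecaster inferred that C3 would be left comparatively poor in electrons. The forecaster concluded that the carbon-carbon bond C8-C3 should be the shorter forming bond at the transition state, and that O6-C5 should be the longer one. For the height of the path, the forecaster argued that an alkyne would be a poorer partner than an activated alkene. It thought that this alkyne bearing sulfur would be no strong match for a nitrone. The barrier was therefore expected to stand clearly above that of an activated partner. The forecaster reasoned that turning two pi bonds into two sigma bonds should release considerable energy. The forecaster concluded that the transition state should be central.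

The calculation starts with the form of the path. The path has a single stage. At the saddle point the optimised structure has a C8-C3 distance of 2.24 Å at the transition state. The forecast of 2.20 Å for C8-C3 was 0.04 Å too short, which counts as a hit. On the oxygen side of the ring the same structure has an O6-C5 distance of 2.18 Å. The forecast of 2.50 Å for O6-C5 was 0.32 Å too long. The forecast that C8-C3 would be the shorter forming bond does not hold. The closed ring at the other end of the path has a C8-C3 distance of 1.51 Å at the product end of the path and an O6-C5 distance of 1.36 Å.

Distances are one measure of the bonds, and electrons are another. In what comes next, by bond order is meant the Wiberg bond order in the IAO basis, by charge the IAO charge, at B3LYP-D3(BJ)/def2-SVP. The bond order of C8-C3 at the transition state, 0.30, and that of O6-C5, 0.27, are about the same. Within the old framework of the partners, the saddle point has a C8-N2 bond order of 1.39 at the transition state, a C3-C5 bond order of 2.38 and an N2-O6 bond order of 1.22. C8-C3 has covered 30% of the way to its product bond order, and O6-C5 has covered 25% of the way to its product bond order. The two forming bonds have made 28% of their change in bond order on average. The blind forecast that the transition state would be central does not hold: this is an early transition state.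

The charges come next, beginning with the traffic between the two molecules. In the calculation, partner A has given up 0.03 e of charge at the transition state, and partner B has taken up 0.03 e of charge at the transition state. The carbon end of partner A sets C8 with a charge of -0.26 e at the reactant end of the path beside C8 with a charge of -0.18 e at the transition state. Its oxygen end sets O6 with a charge of -0.51 e at the reactant end of the path beside O6 with a charge of -0.45 e at the transition state.

Energies remain. Energies are given in electronic energy with zero-point energy at ωB97M-V/def2-TZVP//B3LYP-D3(BJ)/def2-SVP in the gas phase and a barrier is counted from the complex of the two partners, unless something else is named. Between the two ends of the step the calculation finds a reaction energy of -45.6 kcal/mol at ωB97M-V/def2-TZVP//B3LYP-D3(BJ)/def2-SVP in the gas phase, in electronic energy with zero-point energy, between the minima at the two ends of the path. The passage over the saddle point comes out as a barrier of 15.3 kcal/mol at ωB97M-V/def2-TZVP//B3LYP-D3(BJ)/def2-SVP in the gas phase, in electronic energy with zero-point energy, above the complex of the two partners. The blind forecast of 17.5 kcal/mol for the barrier in electronic energy with zero-point energy above the complex of the two partners at ωB97M-V/def2-TZVP//B3LYP-D3(BJ)/def2-SVP in the gas phase was 2.2 kcal/mol too high.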